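The open chain `C/[C:8](O)=[N:1]\[C:5](O)=[CH:9]/C` runs from C9 through C5 and N1 to C8. C9 bears a methyl group and a hydrogen, C5 a hydroxyl group, and C8 a hydroxyl group and a methyl group. In the second chain, `C/[CH:9]=[C:5](O)\[N:1]=[C:8](/N)O`, an amino group stands on C8 where the methyl group stood, and nothing else is altered.

What must happen to make the product `C[CH:9]1[C:5](O)=[N:1][C:8]1(C)O`? The ends of the chain meet and C8-C9 forms, which closes a ring of four atoms as drawn. C5-C9 drops to a single bond, C5-N1 rises to a double bond, and C8-N1 drops to a single bond. The varied group sits directly on C8, an atom that takes up the new bond.

What would the exchange do to the barrier? The forecaster reasoned that the lone pair of the amino group would be conjugated with the double bond between C8 and N1 in the open chain. It reasoned that this conjugation would be given up as C8 turns tetrahedral, and that the open amino chain would thus be stabilised with no matching help at the saddle point. The forecaster pictured the closure as C9 attacking C8, and it thought that the amino group would blunt C8 as the receiving carbon. A methyl group, the forecaster argued, would do neither. It therefore expected the methyl member to have the lower barrier, with a moderate gap.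

A word on the energies: what follows is electronic energy at ωB97M-V/def2-TZVP on geometries from B3LYP-D3(BJ)/def2-SVP in the gas phase wherever nothing else is named, with each barrier counted from the minimum at the reactant end of the path. The blind forecast that the methyl member would have the lower barrier holds: the barrier in electronic energy above the minimum at the reactant end of the path at ωB97M-V/def2-TZVP//B3LYP-D3(BJ)/def2-SVP in the gas phase for the methyl member, 37.0 kcal/mol, is lower than that for the amino member, 44.3 kcal/mol.

How wide is the separation? In the calculation, the barrier in electronic energy above the minimum at the reactant end of the path at ωB97M-V/def2-TZVP//B3LYP-D3(BJ)/def2-SVP in the gas phase of the amino member lies 7.3 kcal/mol above that of the methyl member. On its size, the blind forecast of 4.0 kcal/mol for the gap by which the methyl member would lie below the other, both barriers taken in electronic energy above the minimum at the reactant end of the path at ωB97M-V/def2-TZVP//B3LYP-D3(BJ)/def2-SVP in the gas phase, came out 3.3 kcal/mol too small.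

How far has the new bond come at each saddle point? For what is counted here, the bond orders are of Wiberg's kind, in the IAO basis, at B3LYP-D3(BJ)/def2-SVP. For the bond at the varied carbon, the share of its change in bond order that C8-C9 has made at the transition state of the methyl member, 43%, and that at the transition state of the amino member, 43%, are about the same. As to the place of the saddle point on the path, the transition state is central in both members.

Where does each closure end? At the ring, the reaction energy in electronic energy between the minima at the two ends of the path at ωB97M-V/def2-TZVP//B3LYP-D3(BJ)/def2-SVP in the gas phase for the methyl member, 5.0 kcal/mol, is lower than that for the amino member, 11.7 kcal/mol.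

What do the geometries' own energies give? The methyl member has a 37.3 kcal/mol barrier in electronic energy above the minimum at the reactant end of the path at B3LYP-D3(BJ)/def2-SVP in the gas phase for the methyl member. The amino member has a 44.4 kcal/mol barrier in electronic energy above the minimum at the reactant end of the path at B3LYP-D3(BJ)/def2-SVP in the gas phase for the amino member.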